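`C=[C:3](C)[C@H:9]1[CH2:4][CH2:6][C@:2]([OH:8])([CH3:10])[C@@H:7]([C:1]2=C(O)C(CC=C(C)C)(CC=C(C)C)C(=O)C(C(=O)c3ccccc3)=C2O)[CH2:5]1`

A: Around this ring sit an isopropenyl group on C9, a hydroxyl O8 and a methyl C10 together on C2, and on C7 a second ring joined through C1, which carries prenyl chains, enol hydroxyls, a ketone and a benzoyl group.

B: Draw it for me, and mark what moves.

A: Here it is: `C=[C:3](C)[C@H:9]1[CH2:4][CH2:6][C@:2]([OH:8])([CH3:10])[C@@H:7]([C:1]2=C(O)C(CC=C(C)C)(CC=C(C)C)C(=O)C(C(=O)c3ccccc3)=C2O)[CH2:5]1` The moving part is the ring C9-C4-C6-C2-C7-C5, and the groups around it ride along. No bond forms or breaks: this is a cyclohexane ring leaving its chair.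

B: Start with where the groups point. In the chair, C3 on C9 is equatorial, C10 on C2 is equatorial, O8 on C2 is axial and C1 on C7 is equatorial. A neural network potential named OrbMol v2 provided both geometries and energies.

A: Before those results, the forecaster saw only the drawing and the motion.

B: The forecaster began from the ordinary cyclohexane picture, judging that the large groups already sat well in the chair. The pair C2 and C7 looked like the crowded spot, and twisting seemed able to relieve some strain by opening the dihedral angles around that bond. The hydroxyl O8 looked like the main complication, as it could probably reach an oxygen on the neighbouring ring in a hydrogen bond that the twist-boat might weaken. The flexible ring on C7 could rotate to save part of that contact, while the isopropenyl group, prenyl chains and benzoyl group were judged too remote to do much beyond following. The forecaster therefore placed the barrier a little above the normal value, with the C2-C7 bond eclipsing on the way through. The end state was kept near normal, with strain relief roughly cancelling the partial loss of hydrogen bonding.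

A: What did the ring actually do?

B: From the chair the ring passes to a twist-boat. In the chair the ring's puckering amplitude is 0.59 Å, at the transition state 0.60 Å, in the twist-boat 0.80 Å.

A: And the climb?

B: Gas-phase electronic energy is meant, measured from the first minimum. The chair must make a climb of 11.5 kcal/mol to the saddle point. A single starting conformer lies behind the barrier.

A: How did the forecast do on that figure?

B: For the barrier the forecast came to 10.8 kcal/mol, 0.7 kcal/mol too low.

A: And at the far end of the step?

B: The step ends 4.6 kcal/mol above its start. On end minus start the forecaster said 5.2 kcal/mol, which is 0.6 kcal/mol too high. The twist-boat has a barrier of 6.9 kcal/mol for the way back.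

A: How far does all this reach?

B: The potential approximates ωB97M-V/def2-TZVPD. Whether this chair is the lower of the two was not computed. Other ways out of this chair, and the other chair, were not computed.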